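At the reactant end of the path stand two molecules, and the reaction as drawn reads `Clc1cccc([N:3]=[N+:8]=[N-:9])c1.CS(=O)(=O)/[CH:7]=[CH:6]/C>>CS(=O)(=O)[C@@H:7]1[N:3](c2cccc(Cl)c2)[N:8]=[N:9][C@H:6]1C`. As drawn, from left to right, this step is a 1,3-dipolar cycloaddition of an azide to an alkene.

The azide is a chain of three nitrogen atoms on a benzene ring, and that ring bears a chlorine atom meta to the chain. N3 is the nitrogen bound to the ring, N8 is the middle atom with a formal positive charge, and N9 is the terminal atom with a formal negative charge. As drawn, a double bond joins N3 to N8 and another joins N8 to N9. In the alkene, the double bond joins C7 and C6. C7 bears the methylsulfonyl group, C6 bears a methyl group, and each of these two carbons also holds one hydrogen.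

Two bonds form, N3-C7 and N9-C6. The drawing fixes which nitrogen meets which carbon: N3 goes to the carbon with the methylsulfonyl group, and N9 goes to the carbon with the methyl group. C7-C6 drops to a single bond, and N3-N8 drops to a single bond. The product is a five-membered ring of N3, N8, N9, C6 and C7, with a double bond drawn between N8 and N9 and with formal charges on neither of these atoms. In that ring, N3 carries the benzene ring, and its neighbour C7 carries the methylsulfonyl group.

Here the level is B3LYP-D3(BJ)/def2-SVP in the gas phase, energies are told in electronic energy and a barrier is measured from the complex of the two partners, save where something else is named. The charges are IAO charges and the bond orders are of Wiberg's kind, in the IAO basis.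

The atoms to look at along the path are N3 with C7 and N9 with C6. The point at 1% of the stretch of the path in which the bonds change has an electronic energy at B3LYP-D3(BJ)/def2-SVP in the gas phase of 9.6 kcal/mol above the complex of the two partners, with 2.54 Å for N3-C7 (bond order 0.05), 2.55 Å for N9-C6 (0.06).

Where does the transition state lie? The transition state lies at 48% of the stretch of the path in which the bonds change.

How far have the bond changes come at that place? Judged by how far the bond changes have come, the transition state is early.

How high does the transition state stand? The calculation gives a barrier of 21.4 kcal/mol at B3LYP-D3(BJ)/def2-SVP in the gas phase, in electronic energy, above the complex of the two partners. Beside it stands a barrier of 25.3 kcal/mol at ωB97M-V/def2-TZVP//B3LYP-D3(BJ)/def2-SVP in the gas phase, in electronic energy, above the complex of the two partners. The path runs in one stage.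

The bonds to look at next are again N3-C7 and N9-C6, the two new bonds of the ring. The point at 75% of the stretch of the path in which the bonds change has an electronic energy at B3LYP-D3(BJ)/def2-SVP in the gas phase of 11.1 kcal/mol above the complex of the two partners, with 1.87 Å for N3-C7 (bond order 0.68), 1.66 Å for N9-C6 (0.82).

The path goes on beyond the point at 75% of that stretch: the energy there is still 28.8 kcal/mol above the minimum at the product end of the path. The step as a whole carries a reaction energy of -17.7 kcal/mol at B3LYP-D3(BJ)/def2-SVP in the gas phase, in electronic energy, between the minima at the two ends of the path.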